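The forecaster thought this step strange at first sight. We write it on the board: `O[CH2:1][CH2:4][NH2:6].C[C:8](=[O:5])[CH:3](C)C>>[NH:6]=[CH2:4].C[C:8]([OH:5])=[C:3](C)C.O[CH3:1]`. Partner A is `C[C:8](=[O:5])[CH:3](C)C`, which bears C3, O5, C8 and H3, and partner B is `[NH2:6][CH2:4][CH2:1]O`, which bears C1, C4, N6 and H6.

Let us read the left side slowly. In partner B, C1 carries the hydroxyl group and is joined to C4, and C4 carries the amino group with N6 and H6. In partner A, C8 is the carbonyl carbon with O5, and beside it stands C3 with two methyl groups and H3. The right side holds three molecules. Two bonds form, H3-C1 and O5-H6. Three bonds break: C3-H3, N6-H6 and C1-C4. C3-C8 rises to a double bond, C4-N6 rises to a double bond, and C8-O5 drops to a single bond.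

The forecaster reasoned that no group here was set up to make this easy. It reasoned that C1-C4 was an ordinary unactivated bond with only a hydroxyl and an amino group beside it. It judged N6-H6 a poor donor of hydrogen toward O5. The forecaster argued that the step should be strongly uphill, since it traded a carbon-carbon single bond for a carbon-nitrogen pi bond and turned a ketone into an enol. The forecaster judged that a cyclic transition state aligning two hydrogen transfers with a bond scission should be geometrically demanding. The forecaster inferred a figure for the barrier from these points. The forecaster pictured a late transition state, since a step so uphill should resemble its products. It expected N6-H6 to be substantially stretched and O5-H6 to be already fairly short. H6 should stand closer to oxygen than to nitrogen.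

Now the calculation. Energies are given in electronic energy at ωB97M-V/def2-TZVP//B3LYP-D3(BJ)/def2-SVP in the gas phase, unless something else is named, and a barrier is counted from the separated molecules. We take the two sides of the board first: the step carries a reaction energy of 40.2 kcal/mol in electronic energy between the separate, relaxed molecules of the two sides at ωB97M-V/def2-TZVP//B3LYP-D3(BJ)/def2-SVP in the gas phase. The climb comes out as a barrier of 88.6 kcal/mol in electronic energy above the separated molecules at ωB97M-V/def2-TZVP//B3LYP-D3(BJ)/def2-SVP in the gas phase. The blind forecast of 75.0 kcal/mol for the barrier in electronic energy above the separated molecules at ωB97M-V/def2-TZVP//B3LYP-D3(BJ)/def2-SVP in the gas phase was 13.6 kcal/mol too low.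

What do we find at the top? The saddle point has a single imaginary frequency of 1369i cm-1, and the path runs in one stage. The reacting atoms form a ring of eight atoms there: H3, C1, C4, N6, H6, O5, C8 and C3.

Let us follow H6 from its nitrogen. The optimised structures have N6-H6 at 1.02 Å at the reactant end of the path and N6-H6 at 1.05 Å at the transition state. The forecast of 1.30 Å for N6-H6 was 0.25 Å too long.

Now the oxygen that receives H6. Here the path has O5-H6 at 0.99 Å at the product end of the path and O5-H6 at 1.65 Å at the transition state. The forecast of 1.15 Å for O5-H6 was 0.50 Å too short.

The other hydrogen is next on our board. For H3 on C3 we write down C3-H3 at 1.11 Å at the reactant end of the path and C3-H3 at 1.53 Å at the transition state. Its new partner shows H3-C1 at 1.37 Å and H3-C1 at 1.11 Å at the product end of the path. For the carbon-carbon bond of partner B we have C1-C4 at 1.53 Å at the reactant end of the path and C1-C4 at 2.29 Å at the transition state.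

What moves in the imaginary mode? C3-H3 makes up 52% of the stretching of the several forming and breaking bonds in the imaginary mode, and H3-C1 makes up 47% of the stretching of the several forming and breaking bonds in the imaginary mode. Of the other three bonds, C1-C4 makes up 1% of the stretching of the several forming and breaking bonds in the imaginary mode, O5-H6 makes up 1% of the stretching of the several forming and breaking bonds in the imaginary mode, and N6-H6 makes up 0% of the stretching of the several forming and breaking bonds in the imaginary mode.

Let us turn to the electrons. The charges are IAO charges and the bond orders are of Wiberg's kind, in the IAO basis, at B3LYP-D3(BJ)/def2-SVP. Between the two partners, the gap from the HOMO of partner B to the LUMO of partner A at B3LYP-D3(BJ)/def2-SVP, 5.9 eV, is smaller than the gap from the HOMO of partner A to the LUMO of partner B at B3LYP-D3(BJ)/def2-SVP, 8.0 eV. As for the flow of charge, partner B has given up 0.32 e of charge at the transition state, and partner A has taken up 0.32 e of charge at the transition state. On O5 we read a charge of -0.42 e on O5 at the reactant end of the path and a charge of -0.55 e on O5 at the transition state. N6 shows a charge of -0.55 e on N6 at the reactant end of the path and a charge of -0.37 e on N6 at the transition state. C1 shows a charge of -0.03 e on C1 at the reactant end of the path and a charge of -0.20 e on C1 at the transition state.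

We add the bond orders beside the lengths. The bond order of H3-C1 at the transition state, 0.49, is larger than that of O5-H6, 0.12. On the bonds that break, the bond order of C3-H3 at the transition state, 0.37, is smaller than that of N6-H6, 0.76. Three further bonds carry a C3-C8 bond order of 1.24 at the transition state, a C8-O5 bond order of 1.52 and a C4-N6 bond order of 1.50.

How far has each bond come? We start with the carbon-carbon bond of partner B: C1-C4 has covered 71% of the way to its product bond order. Around the travelling H3, C3-H3 has covered 60% of the way to its product bond order, and H3-C1 has covered 52% of the way to its product bond order. Around H6, N6-H6 has covered 20% of the way to its product bond order, and O5-H6 has covered 16% of the way to its product bond order. Over the whole ring, the several forming and breaking bonds have made 44% of their change in bond order on average. The blind forecast that the transition state would be late does not hold: the saddle point is central.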